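The case concerns a carbon-sulfur-oxygen partner adding across an alkyne that bears two cyano groups, drawn for the cyanomethyl member as `C/[C:2](CC#N)=[S+:6]\[O-:5].N#C[C:4]#[C:1]C#N>>C[C@:2]1(CC#N)[S:6][O:5][C:1](C#N)=[C:4]1C#N`. C2 carries a methyl group and the varied group, and it is joined to S6, which carries O5. C2 and O5 are the ends that meet C4 and C1 of the alkyne. A ring of five atoms closes as C2-C4 forms and O5-C1 forms. The varied group sits on C2, an atom that gains a bond. In one member it is cyanomethyl, `C/C(CC#N)=[S+]\[O-]`, attached through a saturated carbon. In the other it is pentafluorophenyl, `C/C(=[S+]\[O-])c1c(F)c(F)c(F)c(F)c1F`, attached through a ring carbon.

The forecaster reasoned that the alkyne would draw electrons from the other partner. Whatever the group did to that partner should then show in the barrier. The pentafluorophenyl group was expected to withdraw strongly and to leave a less nucleophilic partner. Its conjugation with the carbon-sulfur double bond would have to be paid back on the way to the transition state. Its large flat shape should also hinder the approach at C2. The cyanomethyl group should be a weak withdrawer, small and flexible. The forecaster concluded that the cyanomethyl member would have the lower barrier, and it judged that the reactive alkyne would mute the gap.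

The level is ωB97M-V/def2-TZVP//B3LYP-D3(BJ)/def2-SVP in the gas phase and the energies are given in electronic energy, unless something else is named; a barrier is counted from the separated molecules. On the direction of the effect, the blind forecast that the cyanomethyl member would have the lower barrier does not hold: the barrier in electronic energy above the separated molecules at ωB97M-V/def2-TZVP//B3LYP-D3(BJ)/def2-SVP in the gas phase for the pentafluorophenyl member, 18.1 kcal/mol, is lower than that for the cyanomethyl member, 19.3 kcal/mol. Taken from one member to the other, the barrier in electronic energy above the separated molecules at ωB97M-V/def2-TZVP//B3LYP-D3(BJ)/def2-SVP in the gas phase of the cyanomethyl member lies 1.2 kcal/mol above that of the pentafluorophenyl member. The blind forecast of 2.5 kcal/mol for the gap by which the cyanomethyl member would lie below the other, both barriers taken in electronic energy above the separated molecules at ωB97M-V/def2-TZVP//B3LYP-D3(BJ)/def2-SVP in the gas phase, came out 3.7 kcal/mol too large.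

C2 bears the varied group, and the question opens at C2-C4 and then moves to O5-C1. Charges are IAO charges and bond orders are Wiberg bond orders in the IAO basis, at B3LYP-D3(BJ)/def2-SVP. In the optimised structures, the two members are about the same in the C2-C4 distance, the O5-C1 distance, the charge on C2, the charge on O5, the charge on C4 and the charge on C1, all at the transition state. As for the position on the path, the transition state is early in both members.

The step ends in the five-membered ring of `C[C@]1(CC#N)SOC(C#N)=C1C#N` and, for the other member, of `C[C@@]1(c2c(F)c(F)c(F)c(F)c2F)SOC(C#N)=C1C#N`. For these end points, the reaction energy in electronic energy between the separate, relaxed molecules of the two sides at ωB97M-V/def2-TZVP//B3LYP-D3(BJ)/def2-SVP in the gas phase for the cyanomethyl member, -51.4 kcal/mol, is lower than that for the pentafluorophenyl member, -48.0 kcal/mol. For the method that supplied the geometries, the barrier in electronic energy above the separated molecules at B3LYP-D3(BJ)/def2-SVP in the gas phase for the cyanomethyl member, 10.3 kcal/mol, is higher than that for the pentafluorophenyl member, 8.8 kcal/mol.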